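Let us put the two molecules on the board and read them as drawn. The first is `N1=[CH:6][CH:2]1[CH3:1]`, a ring of three atoms made of nitrogen, C6 and C2. C6 is doubly bonded to the nitrogen and carries one hydrogen. C2 is joined to both ring neighbours and bears the methyl group C1, and H1 is one of the methyl hydrogens. The second is `C[CH:5]=[CH2:3]`, a double bond between C5 and C3. C5 carries a methyl group, and C3 is the methylene end.

Now the product, `C[CH:5](/[CH:6]=N\[CH:2]=[CH2:1])[CH3:3]`. C6-C5 forms and C3-H1 forms. C1-H1 breaks and C2-C6 breaks, so the small ring is opened. C2-C1 rises to a double bond, and C5-C3 drops to a single bond. The nitrogen keeps both of its carbon neighbours, and we end with an open chain that has an isopropyl group on C6.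

We trace the atoms that take part: C1, H1, C3, C5, C6, C2, and back to C1. At the saddle point the reacting atoms form a ring of six.

How high is the barrier for all this, and how does the number depend on the level that we name beside it? Before any energy goes on the board, we fix the convention: what follows is electronic energy at B3LYP-D3(BJ)/def2-SVP in the gas phase wherever nothing else is named, with each barrier counted from the separated molecules.

We begin with the geometry's own level and then take the others as single points. Keeping the structures of the saddle point and of the minima on both sides as B3LYP-D3(BJ)/def2-SVP gave them, the barrier in electronic energy above the separated molecules in the gas phase is 51.9 kcal/mol at B3LYP-D3(BJ)/def2-SVP, 58.1 kcal/mol at B3LYP/def2-SVP and 60.5 kcal/mol at M06-2X/def2-TZVP.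

What does the dispersion term do within that pair of related levels? In the calculation, at B3LYP-D3(BJ)/def2-SVP, in electronic energy, the D3(BJ) dispersion term lowers the barrier, counted from the separated molecules, by 6.2 kcal/mol.

That leaves the last level on our list, and for it we write that in electronic energy in the gas phase, the change from B3LYP-D3(BJ)/def2-SVP to M06-2X/def2-TZVP//B3LYP-D3(BJ)/def2-SVP raises the barrier, counted from the separated molecules, by 8.6 kcal/mol.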